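`O=[c:5]1[o:7][c:4](-c2ccccc2)[n:3][n:2]1-c1cc(F)cc(F)c1`

C4-O7 and N2-C5 are the two bonds that have to break in `O=[c:5]1[o:7][c:4](-c2ccccc2)[n:3][n:2]1-c1cc(F)cc(F)c1>>O=[C:5]=[O:7].Fc1cc(F)cc([N-:2][N+:3]#[C:4]c2ccccc2)c1`, and the drawing holds no bond that forms. The reactant is a five-membered ring. Its ring atoms run N2, N3, C4, O7, C5 and back to N2; C5 carries the exocyclic oxygen, C4 the phenyl group and N2 the difluorophenyl group. Cutting the two bonds takes C5 away with O7 and the exocyclic oxygen as a separate molecule. N2, N3 and C4 remain as a chain, with a formal negative charge on N2 and a formal positive charge on N3. On the way, C5-O7 rises to a double bond, and the product is drawn with a triple bond between N3 and C4. The step drawn here, read from left to right, is a loss of carbon dioxide from a 1,3,4-oxadiazol-2(3H)-one to a nitrile imine.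

What does it cost to reach the saddle point of this step, and where do the products lie? The saddle point and the minima on both sides were optimised at B3LYP-D3(BJ)/def2-SVP in the gas phase, and the account starts at that level. Barriers are counted from the reactant at its lowest located minimum; unless something else is named they are given in electronic energy, in the gas phase, at B3LYP-D3(BJ)/def2-SVP. The calculation finds a barrier in electronic energy above the reactant at its lowest located minimum at B3LYP-D3(BJ)/def2-SVP in the gas phase that comes to 53.0 kcal/mol. For the step as a whole it has a reaction energy of 42.8 kcal/mol in electronic energy between the separate, relaxed molecules of the two sides at B3LYP-D3(BJ)/def2-SVP in the gas phase.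

How much of this depends on the level? Two further levels answer that as single points on the structures from the optimisation, with nothing optimised anew.

What does ωB97X-D/def2-SVP give? Its basis set is the one used in the optimisation, and its functional is another. Single points here yield a barrier in electronic energy above the reactant at its lowest located minimum at ωB97X-D/def2-SVP//B3LYP-D3(BJ)/def2-SVP in the gas phase that comes to 61.0 kcal/mol. The step as a whole comes out with a reaction energy of 49.5 kcal/mol in electronic energy between the separate, relaxed molecules of the two sides at ωB97X-D/def2-SVP//B3LYP-D3(BJ)/def2-SVP in the gas phase. Set against B3LYP-D3(BJ)/def2-SVP, ωB97X-D/def2-SVP//B3LYP-D3(BJ)/def2-SVP raises the barrier, counted from the reactant at its lowest located minimum, by 7.9 kcal/mol, both in electronic energy in the gas phase.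

What remains is M06-2X/6-311+G(d,p), where functional and basis set both differ from those of the optimisation. What does it give? The single points on the saddle point and the reactant yield a barrier in electronic energy above the reactant at its lowest located minimum at M06-2X/6-311+G(d,p)//B3LYP-D3(BJ)/def2-SVP in the gas phase that comes to 57.8 kcal/mol. With the products included, the calculation has a reaction energy of 43.9 kcal/mol in electronic energy between the separate, relaxed molecules of the two sides at M06-2X/6-311+G(d,p)//B3LYP-D3(BJ)/def2-SVP in the gas phase. Set against B3LYP-D3(BJ)/def2-SVP, M06-2X/6-311+G(d,p)//B3LYP-D3(BJ)/def2-SVP raises the barrier, counted from the reactant at its lowest located minimum, by 4.8 kcal/mol, both in electronic energy in the gas phase.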